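Begin at the reactant end and take nothing on trust except the drawing: `[CH2:2]=[N+:6]=[N-:1].C[C:9]#[C:4]c1ccccn1>>C[C:9]1=[C:4](c2ccccn2)[N:1]=[N:6][CH2:2]1`. As drawn, from left to right, this step is a 1,3-dipolar cycloaddition of a diazo compound to an alkyne.

What does the drawing really say? On the left stands the diazo compound `[CH2:2]=[N+:6]=[N-:1]`. Its chain runs from C2, a methylene carbon, through N6, which carries the positive formal charge, to N1, which carries the negative one. Beside it stands `C[C:9]#[C:4]c1ccccn1`, in which the triple bond joins C9, bearing a methyl group, to C4, bearing a pyridine ring. C2 and N1 are the ends of the chain, and C9 and C4 are the ends of the triple bond. Now the right-hand side, `C[C:9]1=[C:4](c2ccccn2)[N:1]=[N:6][CH2:2]1`: C2 is joined to C9, and N1 to C4. The drawn molecule holds a ring of five atoms. Two bonds form, C2-C9 and N1-C4. C2-N6 drops to a single bond. C9-C4, drawn triple on the left, is drawn double on the right. The methyl group stays on C9 and the pyridine ring on C4 from left to right.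

The drawing is silent on when each bond changes and on what that costs. The calculation has to speak for it. Unless the sentence names something else, read every energy as electronic energy at B3LYP-D3(BJ)/def2-SVP in the gas phase and every barrier as measured from the complex of the two partners. In what follows, bond orders are Wiberg bond orders in the IAO basis.

Where do C2-C9 and N1-C4 stand at the opening of the stretch in which the bonds change? Once 3% of the stretch of the path in which the bonds change lies behind, the electronic energy at B3LYP-D3(BJ)/def2-SVP in the gas phase has come to 13.5 kcal/mol above the complex of the two partners; C2-C9 measures 2.56 Å (bond order 0.08), N1-C4 measures 2.70 Å (0.04).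

Where, exactly, does the transition state lie? The transition state is reached at 28% of the stretch of the path in which the bonds change. And how high is it, really? The calculation finds a 20.5 kcal/mol barrier at B3LYP-D3(BJ)/def2-SVP in the gas phase, in electronic energy, above the complex of the two partners. Rechecked at a second level, the same climb comes out as a 22.2 kcal/mol barrier at ωB97M-V/def2-TZVP//B3LYP-D3(BJ)/def2-SVP in the gas phase, in electronic energy, above the complex of the two partners.

How far have the bond changes come at the transition state? Judged by how far the bond changes have come at the transition state, 26% on average (under 40% early, over 60% late), the transition state is early; the per cent of the stretch says where it lies on the way, which is another measure. Which of the two new bonds has come further there, C2-C9 or N1-C4? At the transition state, N1-C4 is less advanced than C2-C9.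

And over the whole stretch, do C2-C9 and N1-C4 change together, or one after the other? Along the path C2-C9 changes before N1-C4. When does C2-C9 reach the midpoint of its change? C2-C9 has made half of its change by 37% of the stretch of the path in which the bonds change. And N1-C4? N1-C4 has made half of its change by 61% of that stretch. Along the path the bonds change in one stage.

What do the lengths and bond orders of C2-C9 and N1-C4 say at a point beyond the transition state? Once 73% of the stretch of the path in which the bonds change lies behind, the electronic energy at B3LYP-D3(BJ)/def2-SVP in the gas phase has come to 11.4 kcal/mol below the complex of the two partners; C2-C9 measures 1.55 Å (bond order 0.95), N1-C4 measures 1.98 Å (0.67). At 73% of that stretch the path is not yet at its end: the energy there lies 40.5 kcal/mol above the minimum at the product end of the path. The step as a whole carries a -51.9 kcal/mol reaction energy at B3LYP-D3(BJ)/def2-SVP in the gas phase, in electronic energy, between the minima at the two ends of the path.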